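In the reaction as drawn, `C1CC1[N+:8](=[CH2:9])[O-:2].COC[C:3]#[CH:1]>>COC[C:3]1=[CH:1][CH2:9][N:8](C2CC2)[O:2]1`, a cyclopropyl group stands on N8 and a methoxymethyl group on C3, while C9 carries two hydrogens and C1 carries one.

The step drawn here, read from left to right, is a 1,3-dipolar cycloaddition of a nitrone to an alkyne.

On the left, the nitrone `[CH2:9]=[N+:8]([O-:2])C1CC1` is a neutral molecule with separated formal charges: N8 is positive, joined by a double bond to the methylene carbon C9 and by a single bond to O2, which is negative. Its partner, the alkyne `[CH:1]#[C:3]COC`, is terminal: C1 is the hydrogen-bearing end of the triple bond C1-C3, and the methoxymethyl group links C3 through a methylene carbon to an ether oxygen with a methyl group on it. On the right stands one molecule, `COC[C:3]1=[CH:1][CH2:9][N:8](C2CC2)[O:2]1`, with no formal charges, whose new ring has five members: O2, N8, C9, C1 and C3. Two bonds are new there. C9-C1 forms between the methylene end of the nitrone and the hydrogen-bearing alkyne carbon, and O2-C3 forms between the oxygen and the substituted alkyne carbon. C9-N8 drops to a single bond, and C1-C3 drops to a double bond.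

All energies are electronic energies in the gas phase; reaction energies are differences between the separate, relaxed molecules of the two sides; the two levels differ in how the energy is computed, not in the structures: the geometries are those of B3LYP-D3(BJ)/def2-SVP. This step's reaction energy is -50.1 kcal/mol at M06-2X/def2-TZVP and -52.8 kcal/mol at ωB97M-V/def2-TZVP, a shift of -2.7 kcal/mol. Over 416 counted steps of this class, the median shift is -2.8 kcal/mol, with eight of ten between -3.7 kcal/mol and -1.9 kcal/mol; among those counted, this step lies inside that span. Given a further step of the class, take 2.8 kcal/mol off the value at M06-2X/def2-TZVP, and the result estimates that step's reaction energy at ωB97M-V/def2-TZVP, usually to within 0.9 kcal/mol (how far that span reaches from its median); such a margin covers the move from one level to the other and says nothing of the error left at the second. For this step the rule yields -50.1 kcal/mol less 2.8 kcal/mol, that is -52.9 kcal/mol; the value computed at ωB97M-V/def2-TZVP is -52.8 kcal/mol, a gap of 0.1 kcal/mol, inside the margin.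

How often such an estimate holds was counted on some computed cases of the class; for further cases it may hold less often.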